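`CO[C:4]1=[CH:2][C@@H:1](C)[C:8](=O)[O:9][CH2:5]1`

A methoxy group on C4 and a methyl group on C1 stand out in the drawing: `CO[C:4]1=[CH:2][C@@H:1](C)[C:8](=O)[O:9][CH2:5]1>>CO[C:4](/[CH:2]=[CH:1]/C)=[CH2:5].O=[C:8]=[O:9]`. The step drawn here, read from left to right, is a retro-hetero-Diels-Alder loss of carbon dioxide from a 3,6-dihydro-2-pyranone to a diene. The ring of the pyranone has six members, in the order C4, C2, C1, C8, O9 and C5. C4 is doubly bonded to C2, which bears one hydrogen. C1 is a stereocentre, carrying one hydrogen beside its methyl group. C8 is the carbonyl carbon of the ester group, O9 is the ester's ring oxygen, and C5 is a methylene carbon joining O9 to C4. Two bonds break: C1-C8 and C5-O9. C8, O9 and the carbonyl oxygen leave as carbon dioxide, and O9-C8 rises to a double bond. In the remaining chain of four carbons, C1-C2 rises to a double bond, C4-C5 rises to a double bond, and C2-C4 drops to a single bond. C5 becomes the methylene end of the diene and C1 its other end, where the stereocentre is gone. The C1-C2 double bond is drawn with the methyl group and C4 on opposite sides. No structure was relaxed in a solvent model: each such model acts on the gas-phase geometries as they are; the level is B3LYP-D3(BJ)/def2-SVP throughout, and the kind of energy is electronic; every barrier is taken from the reactant at its lowest located minimum. This step's barrier is 43.2 kcal/mol in the gas phase and 40.3 kcal/mol in a conductor-like polarizable continuum model of acetonitrile: the change of medium shifts the barrier by -2.9 kcal/mol. Among the steps counted for the class, 493 in all, the shift of the barrier has -2.4 kcal/mol as its median and -4.2 kcal/mol to -0.8 kcal/mol as the span of eight in ten; this step, itself counted, lies within that span. Should a further step of the class come up, the estimate of the barrier in the conductor-like model of acetonitrile is the value in the gas phase less 2.4 kcal/mol, the margin being 1.8 kcal/mol (so far does the span reach from its median); the margin is on the shift alone, not on how true the continuum model is; more than half of the median shift is margin here (1.8 kcal/mol of 2.4 kcal/mol): the direction carries to a further step, the size much less so. Worked through for this step, 43.2 kcal/mol less 2.4 kcal/mol equals 40.8 kcal/mol, and the calculation in the conductor-like model of acetonitrile has 40.3 kcal/mol, a distance of 0.5 kcal/mol, inside the margin; had nothing been taken off, 2.9 kcal/mol would lie between the two.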